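`O/C=[C:9](/O)[C:4](=[CH2:7])[NH2:6]`

C9-C7 has to form and C9-C4 has to break in this one: `O/C=[C:9](/O)[C:4](=[CH2:7])[NH2:6]>>O/C=[C:9](/O)[CH2:7][C-:4]=[NH2+:6]`. This step is classed by the bonds that change in it: a carbon-carbon bond forms, a carbon-carbon bond breaks, a carbon-nitrogen single bond becomes a double bond and a carbon-carbon double bond becomes a single bond; the other members are steps that start from one molecule, taken from a public data set and computed anew, that share this pattern. The class takes in which changing bonds share an atom and leaves out all else in a structure; in size the members go up to 10 non-hydrogen atoms.

The reactant is an open chain of four carbons with two double bonds, one between C4 and C7 and one between C9 and the unlabelled carbon at the far end. C7 is a terminal methylene. C4 carries the amino group, whose nitrogen is N6, and has a single bond to C9. C9 carries a hydroxyl group, and the unlabelled carbon next to it carries a second hydroxyl group and one hydrogen. The molecule has no formal charges. Now the changes: C9-C4 breaks and C9-C7 forms, while in the same step C4-C7 drops to a single bond and C4-N6 rises to a double bond. At the saddle point three of the four labelled atoms, C4, C7 and C9, form a ring, and N6 lies outside it. New in the product are the bond from C9 to C7, which leaves C7 as a methylene between C9 and C4, and the double bond from C4 to N6. C4 now bears C7, N6 and a formal negative charge, with no hydrogen; N6 bears two hydrogens and a formal positive charge.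

In this class one molecule passes through the saddle point; its barriers here are measured from the minimum at the reactant end of the path, at B3LYP-D3(BJ)/def2-SVP, on that level's own geometries and harmonic frequencies, the gas ideal at 1 atm, 298.15 K. Zero-point energy, thermal enthalpy and entropy all change on the way up; the first two changes, and minus the temperature times the third, make the electronic barrier a free energy of activation. This step's barrier goes from 59.5 kcal/mol in electronic energy to 58.3 kcal/mol in free energy: by -1.2 kcal/mol. 110 of this class's steps give a median correction of -1.6 kcal/mol; their middle four fifths span -2.5 kcal/mol to -0.8 kcal/mol; the step told here lies inside that range. The rule to carry over: electronic barrier less 1.6 kcal/mol gives the barrier in free energy, within 0.9 kcal/mol for at least four in five counted steps. Here: 59.5 kcal/mol less 1.6 kcal/mol leaves 57.9 kcal/mol, against 58.3 kcal/mol computed: 0.4 kcal/mol apart, inside the margin.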